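I begin with what the forecaster had. It saw no computed number. It saw the structures and the bonds that change. The drawing is `C(CC[CH2:7][Br:3])[N:2](Cc1cc2c(nc1OC)cc(C)cc2C)Cc1sccc1>>c1(OC)nc2c(cc1C[N+:2]1([CH2:7]CCC1)Cc1sccc1)c(cc(C)c2)C.[Br-:3]`.

I read it plainly. N2 bears three carbon groups: a methylene on the fused ring system, a methylene on the thiophene and a four-carbon chain. C7 is the terminal carbon of that chain and carries Br3. N2-C7 forms. C7-Br3 breaks. The product has a positive charge on N2, and bromide stands apart as the anion. The new ring has five members.

The step is a displacement of bromide by an amine of the same chain, which closes a ring.

Now the forecaster's reasoning. The forecaster reasoned that two neutral groups would become a cation and an anion. It expected the barrier to come mainly from pulling bromide away from carbon. It expected the forming bond and the attraction within the incipient ion pair to repay that cost only in part. It thought the amine and the large ring groups would lower the barrier. It reasoned that the tether would bend the angle at C7 away from collinear, and that this would cost a little. It concluded that these factors should balance at one figure for the barrier.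

The forecaster expected the carbon-bromine bond to be strongly stretched at the transition state. It expected the forming nitrogen-carbon bond to be fairly advanced there. It reasoned that the five-membered ring should favour a short nitrogen distance. It thought bromide should leave far enough to carry substantial negative charge.

I turn to the calculation.

Both geometries and energies were computed with OrbMol v2, a neural network potential. Gas-phase electronic energy is meant, measured from the minimum at the start of the path, if nothing else is said.

How high does the barrier lie? The calculation gives a 24.5 kcal/mol barrier. The blind forecast of 22.0 kcal/mol for the barrier lies 2.5 kcal/mol under the calculated value. One initial conformer underlies the barrier.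

Now the energy of the whole step. I write down a -5.4 kcal/mol reaction energy between the two end minima, with the products together as an ion pair.

I move to the bonds themselves. The Wiberg bond orders come from GFN2-xTB. I find N2-C7 with a bond order of 0.31 in the transition state and C7-Br3 with a bond order of 0.56.

Next, the distances, and the breaking bond comes up here. The optimised structures have C7-Br3 of length 1.95 Å in the path's first minimum and a C7-Br3 distance of 2.49 Å at the saddle point. The guess of 2.55 Å for C7-Br3 is 0.06 Å longer than the calculated value.

One bond remains, the forming one. The computed geometries show N2-C7 measuring 1.53 Å at the path's end and an N2-C7 distance of 2.06 Å in the transition state. The forecast of 2.05 Å for N2-C7 is 0.01 Å shorter than the calculated value. The potential approximates ωB97M-V in def2-TZVPD.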